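In `F[C:9]F.C[C:5](C)=[CH2:1]>>C[C:5]1(C)[C:9](F)(F)[CH2:1]1`, two bonds have to form, C9-C1 and C9-C5, and both end on one carbon, C9. No bond breaks, and C1-C5 drops to a single bond.

The step drawn here, read from left to right, is an addition of a singlet carbene to an alkene (cyclopropanation).

Partner A is `F[C:9]F`, which bears C9, and partner B is `[CH2:1]=[C:5](C)C`, which bears C1 and C5. C9 carries two fluorines and no hydrogen. Of the two carbons of the double bond, C1 is a methylene end and C5 bears two methyl groups, so the two ends differ. The product holds a three-membered ring. Does C9 reach C1 and C5 alike, or does the saddle point treat the two ends differently?

How long are the two new bonds at the saddle point? The optimised structure, with a single imaginary frequency of 338i cm-1, has lengths of 1.98 Å for C9-C1 and 2.58 Å for C9-C5 at the transition state. The path ends with a C9-C1 distance of 1.48 Å at the product end of the path and a C9-C5 distance of 1.49 Å. Does the motion across the saddle point stretch the two bonds alike? C9-C1 makes up 79% of the stretching of the two forming bonds in the imaginary mode, and C9-C5 makes up 21% of the stretching of the two forming bonds in the imaginary mode.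

Charges are IAO charges and bond orders are Wiberg bond orders in the IAO basis, at B3LYP-D3(BJ)/def2-SVP. How far has each bond come by this point? The saddle point carries C9-C1 with a bond order of 0.45 at the transition state and C9-C5 with a bond order of 0.30, beside C1-C5 with a bond order of 1.48. C9-C1 has covered 44% of the way to its product bond order, and C9-C5 has covered 29% of the way to its product bond order. Where, then, does this structure lie between the two ends? The transition state is early, and the path has a single stage.

Which partner gives electrons to the other as the two approach? Among the frontier orbitals, the gap from the HOMO of partner B to the LUMO of partner A at B3LYP-D3(BJ)/def2-SVP, 4.3 eV, is smaller than the gap from the HOMO of partner A to the LUMO of partner B at B3LYP-D3(BJ)/def2-SVP, 8.7 eV. The carbon of partner A carries 0.33 e on C9 at the reactant end of the path and 0.29 e on C9 at the transition state.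

What does it cost to bend each partner into its shape at the saddle point, and what comes back once the two interact? The setting, unless another is named: electronic energy, ωB97M-V/def2-TZVP//B3LYP-D3(BJ)/def2-SVP, the gas phase; a barrier is measured from the separated molecules. The electronic distortion energy of partner B at B3LYP-D3(BJ)/def2-SVP in the gas phase, 5.6 kcal/mol, is larger than that of partner A, 1.6 kcal/mol. Against that cost stands an electronic interaction energy of -8.8 kcal/mol between the two distorted partners at the transition state at B3LYP-D3(BJ)/def2-SVP in the gas phase.

How high is the climb? The calculation arrives at a barrier of 6.2 kcal/mol above the separated molecules, in electronic energy at ωB97M-V/def2-TZVP//B3LYP-D3(BJ)/def2-SVP in the gas phase.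

Where does the step end, once the ring of C9, C1 and C5 has closed? The path finishes with a reaction energy between the separate, relaxed molecules of the two sides, in electronic energy at ωB97M-V/def2-TZVP//B3LYP-D3(BJ)/def2-SVP in the gas phase that comes to -50.1 kcal/mol.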